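Which bonds does the step `C1C[C:7](=[O+:6][O-:8])C1.Fc1c(F)c(F)c(C[OH:3])c(F)c1F>>Fc1c(F)c(F)c(C[O:3][C:7]2([O:6][OH:8])CCC2)c(F)c1F` make and break, what stands at its reacting atoms, and what margin belongs on a further step of its class?

C7-O3 and O8-H3 have to be made, and O3-H3 has to be broken. As drawn, from left to right, this step is an addition of the O-H bond of a single water or alcohol molecule across a carbonyl oxide, computed in the gas phase.

On the left stand two molecules. The first, `[O-:8][O+:6]=[C:7]1CCC1`, is a carbonyl oxide built on a four-membered ring of carbon atoms. Its ring carbon C7 is doubly bonded to O6 and singly bonded to two ring methylene groups. O6 bears the formal positive charge and a single bond to O8, a terminal oxygen with the formal negative charge. The second molecule, `[OH:3]Cc1c(F)c(F)c(F)c(F)c1F`, is an alcohol: a benzene ring carries five fluorine atoms and one methylene group, and that methylene group bears O3, which holds H3.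

On the right stands one molecule, `[OH:8][O:6][C:7]1([O:3]Cc2c(F)c(F)c(F)c(F)c2F)CCC1`, with no formal charge on any atom. H3 passes from O3 to O8, and O8, bonded to O6 and H3, ends a hydroperoxy group. C7-O6 drops to a single bond. C7 carries four single bonds in the product: to O3, to O6 and to its two ring methylene groups. O3 is an ether oxygen between C7 and the methylene group on the fluorinated benzene ring.

All energies are electronic energies in the gas phase; the two levels differ in how the energy is computed, not in the structures: the geometries are those of B3LYP-D3(BJ)/def2-SVP; a reaction energy is the difference between the separate, relaxed molecules of the two sides. The reaction energy of this step is -51.6 kcal/mol at M06-2X/def2-TZVP, -50.8 kcal/mol at ωB97M-V/def2-TZVP; the shift is +0.8 kcal/mol. For this class (124 counted steps), the same change of level shifts the reaction energy by +1.6 kcal/mol in the median, by +0.6 kcal/mol to +2.2 kcal/mol in eight of ten; this step, not one of those counted, lies inside that span. With a further step of this class in hand, add 1.6 kcal/mol to its reaction energy at M06-2X/def2-TZVP to estimate the one at ωB97M-V/def2-TZVP, allowing 1.0 kcal/mol, that span's farthest reach from its median; that margin is on the change of level alone; 1.0 kcal/mol of margin on a median of 1.6 kcal/mol is more than half: what carries to a further step is the direction of the shift more than its size. This step by the rule: -51.6 kcal/mol plus 1.6 kcal/mol comes to -50.0 kcal/mol; the calculation at ωB97M-V/def2-TZVP has -50.8 kcal/mol, a gap of 0.8 kcal/mol, inside the margin; without the median shift the gap is the same, 0.8 kcal/mol.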